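`C[C:8](C[NH:5][OH:2])=[O:6]`

I start with the ring. Six atoms carry all the change: C8, O6, H2, O2, N5, H5. I read them off the labelled reaction, `C[C:8](C[NH:5][OH:2])=[O:6]>>C[CH:8](C[N:5]=[O:2])[OH:6]`.

The reactant is `C[C:8](=[O:6])C[NH:5][OH:2]`. It has a ketone at C8 and O6. One methylene group links C8 to N5. N5 bears H5 and also O2, and O2 bears H2. The product is `CC(O)CN=O`.

Now I list the bonds. O2-H2 breaks. O6-H2 forms. That moves H2 from one oxygen to the other. N5-H5 breaks. C8-H5 forms. That moves H5 from nitrogen to carbon. N5-O2 rises to a double bond. C8-O6 drops to a single bond. Two hydrogens travel, and the heavy atoms keep their places in the chain.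

My questions are these. Do the two hydrogens travel in one motion or one after the other? Where on the path does the transition state lie? How high is the barrier?

I fix my terms: by bond order is meant the Wiberg bond order in the IAO basis, by charge the IAO charge. I fix the energies as well: what follows is electronic energy at B3LYP-D3(BJ)/def2-SVP in the gas phase wherever nothing else is named, with each barrier counted from the minimum at the reactant end of the path.

I begin with the sequence. I pair a bond of H2 with a bond of H5. The calculation finds that along the path O2-H2 changes before N5-H5. I check the two bonds of H2 against each other, and along the path O6-H2 and O2-H2 change together. I note too that the path has a single stage.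

Next I walk the path. I stop near its middle and ask which oxygen holds H2 there, and whether H5 still sits on N5. In the computed path, at 49% of the stretch of the path in which the bonds change the electronic energy at B3LYP-D3(BJ)/def2-SVP in the gas phase is 40.4 kcal/mol above the minimum at the reactant end of the path, with C8-H5 at 1.95 Å (bond order 0.04), O6-H2 at 1.03 Å (0.69), N5-H5 at 1.06 Å (0.84), O2-H2 at 1.68 Å (0.18).

Now the top. I want its position in the stretch. The answer is that the transition state lies at 68% of the stretch of the path in which the bonds change. I look at H5 there, between N5 and C8, and at the distances of H2 to its two oxygens: at 68% of the stretch of the path in which the bonds change the electronic energy at B3LYP-D3(BJ)/def2-SVP in the gas phase is 52.8 kcal/mol above the minimum at the reactant end of the path, with C8-H5 at 1.46 Å (bond order 0.36), O6-H2 at 1.00 Å (0.75), N5-H5 at 1.32 Å (0.50), O2-H2 at 1.77 Å (0.11).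

That gives me the height. For this hydrogen shuffle I get a barrier of 52.8 kcal/mol in electronic energy above the minimum at the reactant end of the path at B3LYP-D3(BJ)/def2-SVP in the gas phase. The single-point energy on the same geometry yields a barrier of 58.1 kcal/mol in electronic energy above the minimum at the reactant end of the path at ωB97M-V/def2-TZVP//B3LYP-D3(BJ)/def2-SVP in the gas phase.

One stop remains. I go to the product end of the stretch. I look for the former H5 on C8 and for the former H2 on O6, and I read what is left of the two old bonds. There, at 100% of the stretch of the path in which the bonds change the electronic energy at B3LYP-D3(BJ)/def2-SVP in the gas phase is 33.5 kcal/mol above the minimum at the reactant end of the path, with C8-H5 at 1.11 Å (bond order 0.85), O6-H2 at 0.98 Å (0.80), N5-H5 at 1.89 Å (0.05), O2-H2 at 1.88 Å (0.06).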